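`CO[C:1]1=[CH:7]C[CH:8]=[CH:4]1.O=C/[CH:9]=[CH:3]/Cl`

Look with me at the ring of six atoms in which everything happens: C1, C4, C8, C9, C3 and C7. Four of them belong to the diene `CO[C:1]1=[CH:7]C[CH:8]=[CH:4]1`, whose methoxy group stands on C1, and two belong to `O=C/[CH:9]=[CH:3]/Cl`, where C3 bears the chlorine and C9 bears the aldehyde group. With labels, the whole step is `CO[C:1]1=[CH:7]C[CH:8]=[CH:4]1.O=C/[CH:9]=[CH:3]/Cl>>CO[C:1]1=[CH:4][C@H:8]2C[C@@H:7]1[C@@H:3](Cl)[C@@H:9]2C=O`.

What must change? Read it off the drawing. C7-C3 forms and C8-C9 forms. Inside the diene, C7-C1 drops to a single bond, C4-C8 drops to a single bond, and C1-C4 rises to a double bond. In the other partner, C3-C9 drops to a single bond. The saddle point found for this is the exo one, with the aldehyde's carbonyl group s-cis to the C3-C9 double bond.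

Now you ask how high the barrier is. Stop there a moment: high above what, and by which method? One saddle point can carry several numbers, and each one needs its convention. Here is ours: what follows is electronic energy at ωB97M-V/def2-TZVP on geometries from B3LYP-D3(BJ)/def2-SVP in the gas phase wherever nothing else is named, with each barrier counted from the separated molecules.

With that settled, the climb to this saddle point comes out as a barrier of 13.5 kcal/mol in electronic energy above the separated molecules at ωB97M-V/def2-TZVP//B3LYP-D3(BJ)/def2-SVP in the gas phase.

From where else can you count? The two partners form a complex on their way to the saddle point, and that complex is a starting point of its own. Counted from it, you get a barrier of 14.3 kcal/mol in electronic energy above the complex of the two partners at ωB97M-V/def2-TZVP//B3LYP-D3(BJ)/def2-SVP in the gas phase.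

How do the two zeros stand at the level of the geometries themselves? There, counted from the complex of the two partners the barrier in electronic energy at B3LYP-D3(BJ)/def2-SVP in the gas phase is 4.5 kcal/mol higher than counted from the separated molecules. The depth of the complex is no sharp number here: in a double-zeta basis close partners borrow each other's basis functions, and that lowers both the complex and the transition state by a few kcal/mol against the separated molecules.

And what do other methods say for the very same geometries? Set side by side, the barrier in electronic energy above the separated molecules in the gas phase, always with the saddle point and the minima on both sides as optimised at B3LYP-D3(BJ)/def2-SVP, comes to 5.7 kcal/mol at B3LYP-D3(BJ)/def2-SVP, 9.3 kcal/mol at M06-2X/6-31G(d), 13.6 kcal/mol at M06-2X/def2-TZVP, 8.4 kcal/mol at PBE0-D3(BJ)/def2-TZVP and 13.5 kcal/mol at ωB97M-V/def2-TZVP.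

You can also state each against the geometry's own level. For one, going from B3LYP-D3(BJ)/def2-SVP to M06-2X/6-31G(d)//B3LYP-D3(BJ)/def2-SVP, in electronic energy in the gas phase, raises the barrier, counted from the separated molecules, by 3.6 kcal/mol. With the same functional, going from B3LYP-D3(BJ)/def2-SVP to M06-2X/def2-TZVP//B3LYP-D3(BJ)/def2-SVP, in electronic energy in the gas phase, raises the barrier, counted from the separated molecules, by 7.9 kcal/mol. Finally, going from B3LYP-D3(BJ)/def2-SVP to PBE0-D3(BJ)/def2-TZVP//B3LYP-D3(BJ)/def2-SVP, in electronic energy in the gas phase, raises the barrier, counted from the separated molecules, by 2.7 kcal/mol.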